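`CC(C)O[C:9](=[O:5])[CH:2]=[C:1]=[O:7].C[C:10](C(F)F)=[O:6]`

The two bonds to make are O5-C10 and C1-O6, and they are read from this reaction: `CC(C)O[C:9](=[O:5])[CH:2]=[C:1]=[O:7].C[C:10](C(F)F)=[O:6]>>CC(C)O[C:9]1=[CH:2][C:1](=[O:7])[O:6][C@@:10](C)(C(F)F)[O:5]1`. As drawn, from left to right, this step is a [4+2] cycloaddition of an alpha-oxoketene with a carbonyl compound to a 1,3-dioxin-4-one.

The left-hand molecule is the alpha-oxoketene. Its ketene unit is the chain C2, C1, O7, with C2 double-bonded to C1 and C1 double-bonded to O7. C2 bears one hydrogen and is joined by a single bond to C9, the carbonyl carbon of an ester group. C9 holds the carbonyl oxygen O5 and an isopropoxy group. The other molecule is a ketone: its carbonyl carbon C10 carries a methyl group, a difluoromethyl group and the oxygen O6. The product is one molecule with a six-membered ring.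

The ester oxygen O5 bonds to the ketone carbon, and O5-C10 is a new bond. The ketone oxygen O6 bonds to the ketene carbon, and C1-O6 is a new bond. No atom leaves either molecule, and no pair of bonded atoms comes apart. What goes is the second bond of three double bonds. C10-O6 drops to a single bond, O5-C9 drops to a single bond, and C2-C1 drops to a single bond. C9-C2 rises to a double bond. C10 now has four single-bonded neighbours: O5, O6, the methyl carbon and the difluoromethyl carbon, and it is drawn with one definite configuration. In the product, C9 carries the isopropoxy group and O5, while C1 is a carbonyl carbon joined to O6 and C2.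

A reaction energy is the difference between the separate, relaxed molecules of the two sides; both levels are run on one set of geometries, from B3LYP-D3(BJ)/def2-SVP; the comparison is of electronic energies in the gas phase. At B3LYP/def2-SVP this step's reaction energy is -14.4 kcal/mol; at B3LYP-D3(BJ)/def2-SVP it is -21.6 kcal/mol; the shift is -7.2 kcal/mol. Within the class, over 473 counted steps, shifts run from -7.6 kcal/mol to -4.3 kcal/mol in eight cases of ten, with a median of -6.1 kcal/mol; among those counted, this step lies inside that span. With a further step of this class in hand, take 6.1 kcal/mol off its reaction energy at B3LYP/def2-SVP to estimate the one at B3LYP-D3(BJ)/def2-SVP; 1.8 kcal/mol is the margin, that span's farthest reach from its median; the margin tells how well the one level can stand in for the other in this class, not how accurate either is. On this step: -14.4 kcal/mol less 6.1 kcal/mol gives -20.5 kcal/mol, against -21.6 kcal/mol at B3LYP-D3(BJ)/def2-SVP, 1.1 kcal/mol away, inside the margin.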